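I start with the drawing: `Clc1cccc([N:7]=[N+:9]=[N-:4])c1.C[C:6]#[CH:3]>>C[c:6]1[n:4][n:9][n:7](-c2cccc(Cl)c2)[cH:3]1`. N7 carries the aryl ring, and that ring has a chlorine meta to the azide. N4 is the terminal nitrogen of the azide. C6 carries the methyl group. C3 carries a hydrogen. As drawn, from left to right, this step is a 1,3-dipolar cycloaddition of an azide to an alkyne. Two bonds form, N7-C3 and N4-C6, and the product has a five-membered ring.

Now the height of the climb. From the structures one would expect the cost to lie in bending the linear azide and the linear alkyne toward the ring. The forecaster judged that this bending would weigh more than any strong donor-acceptor match. The forecaster thought that propyne would be an unactivated partner with a weakly donating methyl group. It reasoned that the chlorine would lower the acceptor orbital of the azide a little. The end of the step should be strongly downhill. The forecaster reasoned that two pi bonds would be traded for two sigma bonds. It thought that the high-energy azide would end as a stable ring.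

I need a convention before I commit to any figure. The level is ωB97M-V/def2-TZVP//B3LYP-D3(BJ)/def2-SVP in the gas phase, the energies are given in electronic energy and a barrier is counted from the separated molecules, unless something else is named. I commit to the bare figure: the calculation has a barrier of 20.8 kcal/mol above the separated molecules, in electronic energy at ωB97M-V/def2-TZVP//B3LYP-D3(BJ)/def2-SVP in the gas phase. The blind forecast of 25.0 kcal/mol for the barrier in electronic energy above the separated molecules at ωB97M-V/def2-TZVP//B3LYP-D3(BJ)/def2-SVP in the gas phase was 4.2 kcal/mol too high.

One saddle point still carries several barriers. I walk through the kinds of energy. With zero-point energy I reach a barrier of 21.6 kcal/mol above the separated molecules, in electronic energy with zero-point energy at ωB97M-V/def2-TZVP//B3LYP-D3(BJ)/def2-SVP in the gas phase. Enthalpy brings a barrier of 21.2 kcal/mol above the separated molecules, in enthalpy at ωB97M-V/def2-TZVP//B3LYP-D3(BJ)/def2-SVP in the gas phase. The free energy of activation is the free energy of the saddle point minus that of the starting molecules. The harmonic treatment puts me at a barrier of 32.1 kcal/mol above the separated molecules, in free energy (harmonic, 1 atm) at ωB97M-V/def2-TZVP//B3LYP-D3(BJ)/def2-SVP in the gas phase. With the low modes after Grimme I land on a barrier of 33.0 kcal/mol above the separated molecules, in free energy (low modes after Grimme, 1 atm) at ωB97M-V/def2-TZVP//B3LYP-D3(BJ)/def2-SVP in the gas phase. Back in the harmonic treatment, the molar standard state yields a barrier of 30.2 kcal/mol above the separated molecules, in free energy (harmonic, 1 M) at ωB97M-V/def2-TZVP//B3LYP-D3(BJ)/def2-SVP in the gas phase. With the low modes after Grimme again, that standard state yields a barrier of 31.1 kcal/mol above the separated molecules, in free energy (low modes after Grimme, 1 M) at ωB97M-V/def2-TZVP//B3LYP-D3(BJ)/def2-SVP in the gas phase.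

Now I keep the geometries and swap the method. On the geometries optimised at B3LYP-D3(BJ)/def2-SVP, the saddle point's and those of the minima on both sides, the barrier in electronic energy above the separated molecules in the gas phase comes to 15.0 kcal/mol at B3LYP-D3(BJ)/def2-SVP, 18.3 kcal/mol at B3LYP/6-31G(d), 23.4 kcal/mol at M06-2X/def2-TZVP, 22.7 kcal/mol at ωB97X-D/def2-TZVP and 20.8 kcal/mol at ωB97M-V/def2-TZVP. I take the pairs one at a time. Set against B3LYP-D3(BJ)/def2-SVP, B3LYP/6-31G(d)//B3LYP-D3(BJ)/def2-SVP raises the barrier, counted from the separated molecules, by 3.3 kcal/mol; both barriers are in electronic energy in the gas phase. Next, set against B3LYP-D3(BJ)/def2-SVP, M06-2X/def2-TZVP//B3LYP-D3(BJ)/def2-SVP raises the barrier, counted from the separated molecules, by 8.4 kcal/mol; both barriers are in electronic energy in the gas phase. Then, set against B3LYP-D3(BJ)/def2-SVP, ωB97X-D/def2-TZVP//B3LYP-D3(BJ)/def2-SVP raises the barrier, counted from the separated molecules, by 7.7 kcal/mol; both barriers are in electronic energy in the gas phase.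

Last, where the step leads. The path ends with a -67.2 kcal/mol reaction energy between the minima at the two ends of the path, in electronic energy at ωB97M-V/def2-TZVP//B3LYP-D3(BJ)/def2-SVP in the gas phase. A second figure is a -65.1 kcal/mol reaction energy between the minima at the two ends of the path, in electronic energy at B3LYP-D3(BJ)/def2-SVP in the gas phase. A third figure is a -70.7 kcal/mol reaction energy between the separate, relaxed molecules of the two sides, in electronic energy at ωB97M-V/def2-TZVP//B3LYP-D3(BJ)/def2-SVP in the gas phase. For the overall energy, the blind forecast of -66.0 kcal/mol for the reaction energy in electronic energy between the separate, relaxed molecules of the two sides at ωB97M-V/def2-TZVP//B3LYP-D3(BJ)/def2-SVP in the gas phase was 4.7 kcal/mol too high.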